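Which bonds between the labelled atoms have to be made and broken in `CC(=O)OC[C:8]1=[CH:3][C@H:7](C)[S:5](=O)(=O)[CH2:1]1>>CC(=O)OC[C:8](/[CH:3]=[CH:7]\C)=[CH2:1].O=[S:5]=O`, and how high is the barrier of this step?

The step drawn here, read from left to right, is a cheletropic loss of sulfur dioxide from a 3-sulfolene to a diene.

C7-S5 and C1-S5 have to break, C7-C3 rises to a double bond, C8-C1 rises to a double bond, and C3-C8 drops to a single bond. The two new double bonds lie between atoms that are already bonded in the reactant.

The reactant `CC(=O)OC[C:8]1=[CH:3][C@H:7](C)[S:5](=O)(=O)[CH2:1]1` is built on a five-membered ring of S5, C1, C8, C3 and C7. Read round the ring, S5 is bonded to C1, C1 to C8, C8 to C3, C3 to C7, and C7 back to S5. S5 carries two oxygen atoms, each doubly bonded, and has a ring carbon on either side. C1 is a methylene group. C3 bears one hydrogen and shares the ring double bond with C8. C8 bears no hydrogen; its substituent is a methylene group joined to the oxygen of an acetate ester. That side chain has none of the listed bond changes. C7 is the stereocentre of the ring and bears one hydrogen and a methyl group.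

The products are the open-chain diene `CC(=O)OC[C:8](/[CH:3]=[CH:7]\C)=[CH2:1]` and sulfur dioxide `O=[S:5]=O`, which holds S5 with both its oxygen atoms. New in the diene are the terminal methylene double bond C8-C1 and the double bond C7-C3, across which C8 and the methyl group stand cis as drawn.

Both barriers count from the reactant at its lowest located minimum, at B3LYP-D3(BJ)/def2-SVP in the gas phase, with geometries and harmonic frequencies of that level; in this class one molecule passes through the saddle point.

The energy that vibrations keep at absolute zero, the zero-point energy, differs between starting point and saddle point: that difference is added.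

This reaction's barrier: 20.2 kcal/mol in electronic energy, 18.5 kcal/mol with zero-point energy; the correction is -1.7 kcal/mol.

Four in five of 488 counted reactions of the class show a correction from -2.2 kcal/mol to -1.7 kcal/mol, median -2.0 kcal/mol.

A margin of 0.3 kcal/mol around the electronic barrier less 2.0 kcal/mol took in at least four in five of these reactions: keep it for a further reaction.

Here: 20.2 kcal/mol less 2.0 kcal/mol leaves 18.2 kcal/mol, against 18.5 kcal/mol computed: 0.3 kcal/mol apart, inside the margin. B3LYP-D3(BJ)/def2-SVP puts this step's electronic barrier too low: on the same geometries ωB97M-V/def2-TZVP gives 36.2 kcal/mol.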